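Question: for the ring-forming addition `C[N-:3][N+:1]#[C:7]C(F)(F)F.CO[C:8](C)=[CH2:5]>>CO[C@@:8]1(C)[C:7](C(F)(F)F)=[N:1][N:3](C)[CH2:5]1`, follow the path from the reactant end to the product end and state where the transition state lies, how the two new bonds stand relative to each other, and how high the barrier is.

Answer. At the reactant end there are two separate molecules. The first, `C[N-:3][N+:1]#[C:7]C(F)(F)F`, is a chain of three reacting atoms. N3 carries a methyl group and a formal negative charge. N1, in the middle, carries a formal positive charge and is drawn with a triple bond to C7. C7 carries the trifluoromethyl group. The second molecule, `CO[C:8](C)=[CH2:5]`, holds a carbon-carbon double bond between C8, which bears a methoxy group and a methyl group, and the methylene carbon C5. In the product `CO[C@@:8]1(C)[C:7](C(F)(F)F)=[N:1][N:3](C)[CH2:5]1` these atoms are the members of one ring.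

Comparing the drawn structures shows what has to happen. C7-C8 forms and N3-C5 forms. C7-N1 drops to a double bond, and C8-C5 drops to a single bond. The formal charges on N3 and N1 are gone in the product. At the transition state the reacting atoms form a ring of five atoms.

Three things are open. Does the path hold an intermediate? Where on it does the transition state lie? Which of the two new bonds has come further there?

On the meaning of the quantities used below, bond orders are Wiberg bond orders in the IAO basis and charges are IAO charges. For the energies, what follows is electronic energy at B3LYP-D3(BJ)/def2-SVP in the gas phase wherever nothing else is named, with each barrier counted from the complex of the two partners.

As to the form of the path, the path has a single stage. Its top is located next: the transition state lies at 32% of the stretch of the path in which the bonds change, and judged by how far the bond changes have come, the transition state is early. On the two new bonds at that place, C7-C8 and N3-C5 are about equally far along at the transition state.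

The height of the top is a 14.3 kcal/mol barrier in electronic energy above the complex of the two partners at B3LYP-D3(BJ)/def2-SVP in the gas phase. A single-point energy on the same geometry yields a 17.4 kcal/mol barrier in electronic energy above the complex of the two partners at ωB97M-V/def2-TZVP//B3LYP-D3(BJ)/def2-SVP in the gas phase.

Beyond the top, the thing to look at is the pair of contacts that close the ring, one at the carbon end and one at the nitrogen end of the three-atom chain. In the middle of the stretch the calculation finds this situation: 50% into the stretch of the path in which the bonds change, the electronic energy at B3LYP-D3(BJ)/def2-SVP in the gas phase stands at 10.4 kcal/mol above the complex of the two partners; C7-C8 is 2.14 Å long (bond order 0.47), N3-C5 is 2.17 Å long (0.48). The progress of each bond is also marked on the path: C7-C8 reaches half of its change at 50% of the stretch of the path in which the bonds change, and N3-C5 reaches half of its change at 51% of that stretch.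

What remains to inspect is the ring close to the product end, again through the lengths and bond orders of the two ring-closing bonds and the energy that goes with them. Here, 96% into the stretch of the path in which the bonds change, the electronic energy at B3LYP-D3(BJ)/def2-SVP in the gas phase stands at 34.4 kcal/mol below the complex of the two partners; C7-C8 is 1.67 Å long (bond order 0.89), N3-C5 is 1.62 Å long (0.91).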